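What has to be made and broken in `C[C:2](=[O:5])[O:3][CH2:9][C@H:7](C)C(F)(F)F>>C[C:2]([OH:5])=[O:3].C[C:7](C(F)(F)F)=[CH2:9]`, and what stands on each side of this step?

As drawn, from left to right, this step is an ester pyrolysis (syn elimination of an acid from a carboxylic or carbonic ester).

One bond forms and two break: H7-O5 is the new bond, while H7-C7 and C9-O3 are lost. On the left stands one molecule, `C[C:2](=[O:5])[O:3][CH2:9][C@H:7](C)C(F)(F)F`, an acetate ester. Its carbonyl carbon C2 bears a methyl group, a double bond to O5 and a single bond to O3, and O3 links C2 to the methylene carbon C9. C9 is bonded to C7, a stereocentre that bears H7, a methyl group and a trifluoromethyl group. On the right stand two molecules. One is acetic acid, `C[C:2](=[O:3])[OH:5]`, in which O5 is the hydroxyl oxygen and O3 the carbonyl oxygen. The other is the alkene `[CH2:9]=[C:7](C)C(F)(F)F`, with its methylene end at C9 and both the methyl and the trifluoromethyl group on C7. C7-C9 rises to a double bond, O3-C2 rises to a double bond, and C2-O5 drops to a single bond. C7 is no stereocentre in the alkene. At the transition state the reacting atoms form a ring of six atoms: H7, O5, C2, O3, C9 and C7.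

The comparison is of electronic energies in the gas phase; one set of geometries, optimised at B3LYP-D3(BJ)/def2-SVP, serves both levels; reaction energies are differences between the separate, relaxed molecules of the two sides. This step's reaction energy is 20.4 kcal/mol at B3LYP-D3(BJ)/def2-SVP and 17.4 kcal/mol at ωB97M-V/def2-TZVP; the shift is -3.0 kcal/mol. For this class (220 counted steps), the shift has a median of -2.0 kcal/mol, eight of ten from -3.3 kcal/mol to -0.9 kcal/mol; this step is among those counted and lies inside that span. For a further step in this class, the reaction energy at ωB97M-V/def2-TZVP is estimated as the one at B3LYP-D3(BJ)/def2-SVP less 2.0 kcal/mol, with a margin of 1.3 kcal/mol (how far the span above reaches from its median); such a margin covers the move from one level to the other and says nothing of the error left at the second. For this step the rule yields 20.4 kcal/mol less 2.0 kcal/mol, that is 18.4 kcal/mol; the value computed at ωB97M-V/def2-TZVP is 17.4 kcal/mol; the difference, 1.0 kcal/mol, is inside the margin.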